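Notes for later. Groups on the reacting atoms first, in the step as drawn: `CC[C@@]1(C(=O)OC)C[C@@:8]2(C)[N:7]=[N:6][C@@H:1]1[N:9]=[N:5]2>>CC[C@@]1(C(=O)OC)C[C:8](C)=[N:7][N:6]=[CH:1]1.[N:9]#[N:5]`. C8 carries a methyl group and is bonded to the ring methylene. C1 carries one hydrogen and is bonded to the quaternary ring carbon, which holds the ethyl group and the methyl ester. The ester therefore sits on a neighbour of C1 and on no reacting atom. C8 and C1 are the bridgeheads, joined by three bridges: N7 and N6, then N5 and N9, then the methylene and the quaternary carbon.

The step drawn here, read from left to right, is a retro-Diels-Alder loss of dinitrogen from the bicyclic adduct of an azine and an alkene.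

Reading the bonds off the drawing: C8-N5 and N9-C1 break, and N5-N9 rises to a triple bond in the departing dinitrogen. C8-N7 rises to a double bond, C1-N6 rises to a double bond, and N6-N7 drops to a single bond. The organic product is a six-membered ring.

From these structures the forecaster reasoned that six electrons shift around a cycle. It expected the barrier to be set mostly by the stretching of the two carbon-nitrogen bonds. The forecaster judged that opening the bicyclic framework would release energy. It expected the new nitrogen-nitrogen triple bond and the gain of conjugation to make the step run downhill.

Time for numbers, and the convention comes with them: energies are given in electronic energy at ωB97M-V/def2-TZVP//B3LYP-D3(BJ)/def2-SVP in the gas phase, unless something else is named, and a barrier is counted from the reactant at its lowest located minimum. The calculation finds a 12.2 kcal/mol barrier in electronic energy above the reactant at its lowest located minimum at ωB97M-V/def2-TZVP//B3LYP-D3(BJ)/def2-SVP in the gas phase. The blind forecast of 16.0 kcal/mol for the barrier in electronic energy above the reactant at its lowest located minimum at ωB97M-V/def2-TZVP//B3LYP-D3(BJ)/def2-SVP in the gas phase lies 3.8 kcal/mol over the calculated value.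

Now the kinds of energy, starting from that bare electronic value. Zero-point energy is the vibrational energy a molecule keeps even at absolute zero. Including it, the saddle point has a 10.4 kcal/mol barrier in electronic energy with zero-point energy above the reactant at its lowest located minimum at ωB97M-V/def2-TZVP//B3LYP-D3(BJ)/def2-SVP in the gas phase. Enthalpy comes next, with a 10.6 kcal/mol barrier in enthalpy above the reactant at its lowest located minimum at ωB97M-V/def2-TZVP//B3LYP-D3(BJ)/def2-SVP in the gas phase. Harmonic free energy brings a 10.0 kcal/mol barrier in free energy (harmonic, 1 atm) above the reactant at its lowest located minimum at ωB97M-V/def2-TZVP//B3LYP-D3(BJ)/def2-SVP in the gas phase. Its other standard state shows a 10.0 kcal/mol barrier in free energy (harmonic, 1 M) above the reactant at its lowest located minimum at ωB97M-V/def2-TZVP//B3LYP-D3(BJ)/def2-SVP in the gas phase. Treating the low modes after Grimme yields a 10.1 kcal/mol barrier in free energy (low modes after Grimme, 1 atm) above the reactant at its lowest located minimum at ωB97M-V/def2-TZVP//B3LYP-D3(BJ)/def2-SVP in the gas phase. Its counterpart at the other standard state is a 10.1 kcal/mol barrier in free energy (low modes after Grimme, 1 M) above the reactant at its lowest located minimum at ωB97M-V/def2-TZVP//B3LYP-D3(BJ)/def2-SVP in the gas phase.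

That leaves the question of where the count starts. So far every barrier began at the reactant at its lowest located minimum. The minimum at the reactant end of the path is a starting point of its own, and from it the calculation reports a 12.2 kcal/mol barrier in electronic energy above the minimum at the reactant end of the path at ωB97M-V/def2-TZVP//B3LYP-D3(BJ)/def2-SVP in the gas phase.

Now where the step leads. The step has a reaction energy of -34.8 kcal/mol in electronic energy between the minima at the two ends of the path at B3LYP-D3(BJ)/def2-SVP in the gas phase. The path has a reaction energy of -37.2 kcal/mol in electronic energy between the minima at the two ends of the path at ωB97M-V/def2-TZVP//B3LYP-D3(BJ)/def2-SVP in the gas phase. The two sides show a reaction energy of -36.4 kcal/mol in electronic energy between the separate, relaxed molecules of the two sides at ωB97M-V/def2-TZVP//B3LYP-D3(BJ)/def2-SVP in the gas phase. The blind forecast of -52.0 kcal/mol for the reaction energy in electronic energy between the separate, relaxed molecules of the two sides at ωB97M-V/def2-TZVP//B3LYP-D3(BJ)/def2-SVP in the gas phase lies 15.6 kcal/mol under the calculated value.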